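A forecast of this step starts from the drawn structures and the bonds that change; the forecaster had no number of the calculation. The reaction is `CC(=O)[N-:3]/[N+:2](C)=[N:6]/C.N#CC[CH:9]=[CH2:1]>>CC(=O)[N:3]1[N:2](C)[N:6](C)[C@@H:9](CC#N)[CH2:1]1`. The step drawn here, read from left to right, is a 1,3-dipolar cycloaddition of an azimine to an alkene. Partner A is `C/[N:6]=[N+:2](\C)[N-:3]C(C)=O`, which bears N2, N3 and N6, and partner B is `[CH2:1]=[CH:9]CC#N`, which bears C1 and C9.

Partner A is a chain of three nitrogens drawn with a negative charge on N3 and a positive charge on N2. N3 bears an acetyl group, N2 bears a methyl group, and N6 bears another methyl group and is double-bonded to N2. Partner B is a terminal alkene: C1 is its methylene end, and C9 carries a cyanomethyl group. The product is a saturated five-membered ring of three nitrogens and two carbons, with its formal charges gone. N6-C9 and N3-C1 form. N6-N2 drops to a single bond, and C9-C1 drops to a single bond.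

The forecaster reasoned that the cyano group would do little for the double bond because a saturated carbon stands between them. It judged the azimine to be a reactive and poorly stabilized dipole, and it reasoned from these two points to a figure for the barrier. For the lengths, the forecaster argued that the acetyl group would delocalize the negative charge on N3 and make that terminus the less nucleophilic one. It expected N3-C1 to be the more developed bond all the same, because that bond would go to the unsubstituted terminal carbon. N6 should attack the substituted carbon C9, and that bond should be the less developed one. The forecaster thought that C9 would tolerate developing positive character better. It expected both forming bonds to stay stretched beyond their final lengths and the dipole to be only partly bent, and it concluded that the transition state would be central.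

The calculation now takes over. The level is ωB97M-V/def2-TZVP//B3LYP-D3(BJ)/def2-SVP in the gas phase, the energies are given in electronic energy and a barrier is counted from the separated molecules, unless something else is named. The transition state in question is the endo one. The path has a single stage, and its saddle point carries a single imaginary frequency of 369i cm-1. Of the two pairings of frontier orbitals, the gap from the HOMO of partner B to the LUMO of partner A at B3LYP-D3(BJ)/def2-SVP, 5.6 eV, is smaller than the gap from the HOMO of partner A to the LUMO of partner B at B3LYP-D3(BJ)/def2-SVP, 6.2 eV.

Reaching the saddle point costs each partner energy. The electronic distortion energy of partner B at B3LYP-D3(BJ)/def2-SVP in the gas phase, 11.9 kcal/mol, is larger than that of partner A, 8.9 kcal/mol. Next comes an electronic interaction energy of -15.5 kcal/mol between the two distorted partners at the transition state at B3LYP-D3(BJ)/def2-SVP in the gas phase. Two figures describe the climb itself. The first is a barrier of 5.2 kcal/mol at B3LYP-D3(BJ)/def2-SVP in the gas phase, in electronic energy, above the separated molecules. The second is a barrier of 13.3 kcal/mol at ωB97M-V/def2-TZVP//B3LYP-D3(BJ)/def2-SVP in the gas phase, in electronic energy, above the separated molecules. The blind forecast of 16.0 kcal/mol for the barrier in electronic energy above the separated molecules at ωB97M-V/def2-TZVP//B3LYP-D3(BJ)/def2-SVP in the gas phase turned out 2.7 kcal/mol too high. For the step as a whole, the calculation arrives at a -50.8 kcal/mol reaction energy at ωB97M-V/def2-TZVP//B3LYP-D3(BJ)/def2-SVP in the gas phase, in electronic energy, between the separate, relaxed molecules of the two sides.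

Now the geometry of the saddle point. The optimised structure has an N6-C9 distance of 2.17 Å at the transition state. The forecast of 2.30 Å for N6-C9 turned out 0.13 Å too long, which counts as a hit. On the acetyl side of the ring, the same structure has an N3-C1 distance of 2.01 Å. The forecast of 2.15 Å for N3-C1 turned out 0.14 Å too long, which counts as a hit. The finished ring has an N6-C9 distance of 1.45 Å at the product end of the path and an N3-C1 distance of 1.46 Å.

The motion across the saddle point involves both new bonds. Of the stretching of the two forming bonds in the imaginary mode, N6-C9 makes up 49%, and of the stretching of the two forming bonds in the imaginary mode, N3-C1 makes up 51%.

Charges and bond orders come next. The charges are IAO charges and the bond orders are of Wiberg's kind, in the IAO basis, at B3LYP-D3(BJ)/def2-SVP. Between the partners, the transition state shows a net charge of -0.01 e on partner A at the transition state and a net charge of 0.01 e on partner B at the transition state.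

How far the bonds have come is a matter of bond orders. The two forming bonds appear as N6-C9 with a bond order of 0.39 at the transition state and N3-C1 with a bond order of 0.44. Inside the dipole and the alkene, the calculation has N6-N2 with a bond order of 1.33 and C9-C1 with a bond order of 1.44. N6-C9 has covered 38% of the way to its product bond order, and N3-C1 has covered 44% of the way to its product bond order. On average the two forming bonds stand at 41% of their change in bond order. The blind forecast that the transition state would be central holds: this is a central transition state.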